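Note to self on `[H]/[N:1]=[CH:9]/O[NH:5][NH2:6]>>[H]/[N:6]=[N:5]/O[CH2:9][NH2:1]`. On seeing the structures, the forecaster thought of a double hydrogen transfer done in one motion. The forecaster pictured the six reacting atoms as a ring, and it reasoned that the oxygen joining N5 to C9 would sit outside that ring and add to the cost.

What the drawings themselves show, reactant `[H]/[N:1]=[CH:9]/O[NH:5][NH2:6]` against product `[H]/[N:6]=[N:5]/O[CH2:9][NH2:1]`: N5-H5 breaks and C9-H5 forms. N6-H6 breaks and N1-H6 forms. N5-N6 rises to a double bond, and C9-N1 drops to a single bond. The reacting atoms N5, H5, C9, N1, H6 and N6 make a ring of six atoms at the saddle point.

The rest of the forecast, kept short. The forecaster reasoned that building the nitrogen-nitrogen double bond would cost more than saturating the imine repays. It expected the product to lie above the reactant, so it expected a late transition state. In that picture both hydrogens should have moved far from their nitrogens, with the forming bonds short. The forecaster judged the hand-over to carbon to be the harder part and expected it to govern the barrier. With the oxygen tether added, the forecaster guessed one value for the barrier and one length each for N1-H6 and N5-H5.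

Now the calculation, geometry to begin with. The saddle point has lengths of 1.29 Å for C9-H5 and 1.62 Å for N1-H6 and 1.52 Å for N5-H5 and 1.11 Å for N6-H6 at the transition state. For everything that follows on bonding, by bond order is meant the Wiberg bond order in the IAO basis, by charge the IAO charge, at B3LYP-D3(BJ)/def2-SVP on the data set's geometries. On the hydrogen bound for carbon: N5-H5 has made 64% of its change in bond order at the transition state, and C9-H5 has made 58% of its change in bond order. On the hydrogen bound for nitrogen: N6-H6 has made 25% of its change in bond order, and N1-H6 has made 23% of its change in bond order. Setting the two forming bonds side by side, the bond order of C9-H5 at the transition state, 0.54, is larger than that of N1-H6, 0.22. For the two breaking bonds, the bond order of N6-H6 at the transition state, 0.68, is larger than that of N5-H5, 0.33. The two heavy-atom bonds show an N5-N6 bond order of 1.38 at the transition state and a C9-N1 bond order of 1.40. As an overall measure, the four forming and breaking bonds have made 42% of their change in bond order on average, and the calculation gives a synchronicity of 0.71 at the transition state. The charges I want to remember are 0.10 e on H5 at the transition state and 0.25 e on H6.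

Energies next, with the convention stated once: barriers are counted from the reactant as the data set optimised it on its own; unless something else is named they are given in electronic energy, in the gas phase, at B3LYP-D3/TZVP. The RGD1 data set gives the energies, at B3LYP-D3/TZVP; ours, on the set's geometries, are the bond orders and charges, at B3LYP-D3(BJ)/def2-SVP; the set assigned the saddle point to this reaction with a trained classifier, and it reports no path followed from it at a DFT level. The calculation gives a barrier in electronic energy at B3LYP-D3/TZVP in the gas phase (above the reactant as the data set optimised it on its own) that comes to 70.0 kcal/mol. Between the two sides it gives a reaction energy in electronic energy at B3LYP-D3/TZVP in the gas phase (between the molecules of the two sides, each as the data set optimised it on its own) that comes to -6.2 kcal/mol. For the back reaction it gives a 76.2 kcal/mol reverse barrier in electronic energy at B3LYP-D3/TZVP in the gas phase (above the product as the data set optimised it on its own). The reaction energy is negative, so the forecast that the product would lie above the reactant does not hold at this level.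

Verdicts, item by item. On the barrier: the blind forecast of 42.0 kcal/mol for the barrier in electronic energy at B3LYP-D3/TZVP in the gas phase (above the reactant as the data set optimised it on its own) came out 28.0 kcal/mol too low. On the look of the saddle point: the blind forecast that the transition state would be late does not hold: the transition state is central. On the forming bond to N1: the blind forecast of 1.22 Å for N1-H6 at the transition state came out 0.40 Å too short. On the breaking bond at N5: the forecast of 1.30 Å for N5-H5 came out 0.22 Å too short.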